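`C/[N:9]=[C:1](\c1cccnc1)[N-:7][N+:3]#[C:6]c1ccccc1`

Which bonds have to be made and which have to be broken, starting from C6 and N9, in `C/[N:9]=[C:1](\c1cccnc1)[N-:7][N+:3]#[C:6]c1ccccc1>>C[n:9]1[c:1](-c2cccnc2)[n:7][n:3][c:6]1-c1ccccc1`? As drawn, from left to right, this step is a ring closure of an N-imidoyl nitrile imine to a 4H-1,2,4-triazole. You have one bond to make, C6-N9, and none marked to break. Now read the reactant along its chain. A methyl group stands on N9, and N9 is double-bonded to C1. C1 carries a pyridyl group, attached through the ring carbon meta to the ring nitrogen, and has a single bond to N7. N7 bears the formal negative charge and is joined to N3, which bears the formal positive charge. N3 is triple-bonded to C6, and C6 carries a phenyl group. What must happen around the new link? N9 and C6 are the two ends of a five-atom chain, so joining them closes a ring. C1-N9 drops to a single bond. N7-C1 rises to a double bond. And C6-N3? It is triple in the reactant and, once you write the product with alternating single and double bonds, double in the product. What is new in the product? It has a five-membered ring holding the five atoms from N9 to C6, and it has no formal charges. N9 now bears the methyl group and two ring bonds, while C6 bears the phenyl group, N3 and N9. The class here is one where one molecule passes through the saddle point; the barriers stand above the reactant at its lowest located minimum, and B3LYP-D3(BJ)/def2-SVP supplied energies, geometries and harmonic frequencies, for an ideal gas at 298.15 K and 1 atm. Three terms lead from the electronic barrier to the free energy of activation: zero-point energy, thermal enthalpy, and minus the temperature times the entropy, each as a change. This step's barrier goes from 4.4 kcal/mol in electronic energy to 5.0 kcal/mol in free energy: by +0.6 kcal/mol. One molecule keeps its translation and nearly all its rotation: the entropy term alone comes to +1.5 kcal/mol. 65 steps of the class are counted: their median correction is +0.6 kcal/mol, and four of five run from 0.0 kcal/mol to +1.2 kcal/mol; this step's correction lies inside that range. An estimate for a further step of the class: its electronic barrier and 0.6 kcal/mol on top, give or take 0.6 kcal/mol; at least four counted steps in five bear that out. On this step the rule predicts 5.0 kcal/mol, the calculation finds 5.0 kcal/mol, 0.0 kcal/mol away, inside the margin.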